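What does one group, two bonds away from the ring, change when this ring gives up its nitrogen?

I start with the reaction as drawn: `CC(=O)OC[C@:6]1([F:2])[N:4]=[N:9]1>>CC(=O)OC[C:6][F:2].[N:4]#[N:9]`. The ring has three atoms, one carbon and two nitrogens. C6 carries F2 and a methylene arm. Two bonds break, C6-N4 and C6-N9, and N4 and N9 leave as dinitrogen. C6 keeps F2 and the arm.

That drawing is the acetoxy member, `CC(=O)OC[C:6]1([F:2])[N:4]=[N:9]1`. Its partner is the cyano member, `N#CC[C:6]1([F:2])[N:4]=[N:9]1`. I compare them atom by atom. The ring, the fluorine and the methylene are the same in both. The one change is the group on the methylene. It stands on no atom that loses a bond. It stands on the neighbour of C6, one carbon removed from that reacting atom.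

Three questions, then. Does a group out there reach the barrier at all? Does it touch C6-N4 and C6-N9 alike? Does it move the end of the step?

I take the barrier now, and energies are given in electronic energy at ωB97M-V/def2-TZVP//B3LYP-D3(BJ)/def2-SVP in the gas phase and a barrier is counted from the reactant at its lowest located minimum, unless something else is named. In the calculation, going from the cyano member to the acetoxy member lowers the barrier in electronic energy above the reactant at its lowest located minimum at ωB97M-V/def2-TZVP//B3LYP-D3(BJ)/def2-SVP in the gas phase by 2.3 kcal/mol, from 36.7 kcal/mol to 34.4 kcal/mol. I look at the same pair a second way. The barrier in electronic energy above the reactant at its lowest located minimum at B3LYP-D3(BJ)/def2-SVP in the gas phase for the acetoxy member, 34.4 kcal/mol, is lower than that for the cyano member, 36.3 kcal/mol.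

I turn to the bonds, and by bond order is meant the Wiberg bond order in the IAO basis, at B3LYP-D3(BJ)/def2-SVP. On position along the path, the transition state is early in both members. In the drawing, each breaking bond joins C6 to a ring nitrogen. C6-N4 comes up now. How far has it gone in each member? The share of its change in bond order that C6-N4 has made at the transition state of the acetoxy member, 46%, is larger than that at the transition state of the cyano member, 30%. Next I ask the same of C6-N9. The share of its change in bond order that C6-N9 has made at the transition state of the cyano member, 44%, is larger than that at the transition state of the acetoxy member, 33%.

I step back and take the two bonds as a pair. The two members are about the same in the mean share of their change in bond order that the two breaking bonds have made and the synchronicity, all at the transition state.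

Where does the step end? The ring is gone. The acetoxy member leaves `CC(=O)OC[C]F` and `N#N`. The cyano member leaves `N#CC[C]F` and the same dinitrogen. I set the two ends side by side: the reaction energy in electronic energy between the separate, relaxed molecules of the two sides at ωB97M-V/def2-TZVP//B3LYP-D3(BJ)/def2-SVP in the gas phase for the cyano member, 5.9 kcal/mol, and that for the acetoxy member, 5.4 kcal/mol, are about the same.

Does the share of C6-N4 go along with the barrier here?

In this pair the lower barrier in electronic energy above the reactant at its lowest located minimum at ωB97M-V/def2-TZVP//B3LYP-D3(BJ)/def2-SVP in the gas phase goes with the larger share of its change in bond order that C6-N4 has made at the transition state.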